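At the transition state of this step, do the new ring bonds have the same length? The reaction as drawn is `O=C(Nc1ccc(Cl)c(CCOc2cccc3c2CC[C@H]3NC[C:2]#[CH:1])c1)c1cccc(F)c1.C1CCC(CC1)[N:3]=[N+:4]=[N-:6]>>c1cc(cc(CCOc2cccc3c2CC[C@H]3NC[c:2]2[n:3]([n:4][n:6][cH:1]2)C2CCCCC2)c1Cl)NC(c1cc(F)ccc1)=O`. The drawing shows a cycloaddition of an azide to a terminal alkyne that gives the 1,5-triazole.

The bonds that form are C1-N6 and C2-N3. On the alkyne side, C1 is the terminal carbon and carries a hydrogen, and C2 carries a methylene group that joins it to the amine nitrogen of the substrate. That nitrogen stands on a ring carbon with a drawn stereocentre, and the molecule continues through an ether link and an amide to benzene rings bearing a chlorine and a fluorine; none of these atoms is a reacting atom. On the azide side, N3 carries the cyclohexyl group, N4 is the central nitrogen and N6 the terminal one. The pairing as drawn joins the substituted carbon C2 to the substituted nitrogen N3, so in the product the methylene group and the cyclohexyl group stand on neighbouring atoms of the new ring. That ring has five atoms, two from the alkyne and three from the azide.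

Each partner thus presents two different ends. Do different ends give different bonds at the transition state? What do the multiple bonds C1-C2, N3-N4 and N4-N6 look like there? Does one partner give electrons to the other? And how large is the barrier? Both geometries and energies are those of a neural network potential, OrbMol v2. The potential aims to copy ωB97M-V/def2-TZVPD. A small network taught on similar steps at the potential's target DFT level corrected geometries and energies alike.

Take the lengths. C1-N6 in the transition state, 2.13 Å, and C2-N3, 2.13 Å, are about the same. For comparison, the calculation places C1-N6 at 1.36 Å at the product end and C2-N3 at 1.35 Å at the product end of the path.

The next question concerns bond orders: charges and Wiberg bond orders are from GFN2-xTB. The forming bonds carry a bond order of 0.29 for C1-N6 at the transition state and a bond order of 0.24 for C2-N3. The other three bonds in question appear with a bond order of 2.58 for C1-C2, a bond order of 1.49 for N3-N4 and a bond order of 2.04 for N4-N6. As for the electrons, the substrate has given up electron density at the transition state, and the cyclohexyl azide has taken up electron density at the transition state.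

The height of the step comes next.

Now the energy: the scale is gas-phase electronic energy, from the partners' complex. This step has a barrier that comes to 24.2 kcal/mol. Read from left to right, it comes with a -70.7 kcal/mol reaction energy from the first minimum to the last. One conformer and arrangement of the partners was followed, and a lower one may exist.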